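`COc1cccc([C@H:4]([F:7])[CH2:6][SiH3:8])c1`

Which bonds have to be made and which broken among C4, C6, F7 and Si8? Read them off the step as drawn: `COc1cccc([C@H:4]([F:7])[CH2:6][SiH3:8])c1>>COc1cccc([CH:4]=[CH2:6])c1.[F:7][SiH3:8]`. The step drawn here, read from left to right, is a four-centre beta-elimination of a 2-substituted ethylsilane. Start on the left, where you have one molecule. A benzene ring carries a methoxy group and, meta to it, a two-carbon chain. The ring-bound carbon of that chain is C4, which also bears F7 and one hydrogen; it has four different substituents, and the drawing gives it a defined configuration. C6, the other chain carbon, is a methylene carbon bearing a silyl group through Si8, a silicon with three hydrogens. What stands on the right? Two molecules: meta-methoxystyrene, whose vinyl group is made of C4 and C6, and fluorosilane, made of Si8, its three hydrogens and F7. Which bond is new? Si8-F7 forms. Which are gone? C4-F7 breaks and Si8-C6 breaks. F7 passes from C4 to Si8. C6-C4 rises to a double bond. What do you find at those two carbons now? C4 is a vinyl carbon bearing the ring and one hydrogen, and it is a stereocentre no longer, while C6 is a terminal methylene.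

By reaction energy is meant the difference between the separate, relaxed molecules of the two sides; electronic energies in the gas phase are used throughout; both levels are run on one set of geometries, from B3LYP-D3(BJ)/def2-SVP. From B3LYP/def2-SVP to B3LYP-D3(BJ)/def2-SVP this step's reaction energy goes from -14.9 kcal/mol to -8.9 kcal/mol, a shift of +6.0 kcal/mol. In this class, with 158 steps counted, the shift has its median at +5.8 kcal/mol; +4.3 kcal/mol to +7.7 kcal/mol holds eight of ten; this step is among those counted and lies inside that span. Given a further step of the class, the reaction energy at B3LYP-D3(BJ)/def2-SVP is estimated as the one at B3LYP/def2-SVP plus 5.8 kcal/mol, give or take 1.9 kcal/mol (how far that span reaches from its median); the margin tells how well the one level can stand in for the other in this class, not how accurate either is. Applied to this step, the rule turns -14.9 kcal/mol into -9.1 kcal/mol (plus 5.8 kcal/mol); the value computed at B3LYP-D3(BJ)/def2-SVP is -8.9 kcal/mol; the difference, 0.2 kcal/mol, is inside the margin.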